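The reactant end of the path holds two molecules, and no bond there has started to change: `O=C1CC[N+:2](=[CH2:3])[N-:4]1.CC(=O)N[CH:5]=[CH2:7]>>CC(=O)N[C@H:5]1[N:4]2C(=O)CC[N:2]2[CH2:3][CH2:7]1`.

The step drawn here, read from left to right, is a 1,3-dipolar cycloaddition of an azomethine imine to an alkene.

One molecule, `[CH2:3]=[N+:2]1CCC(=O)[N-:4]1`, is a five-membered ring that holds a carbonyl group. In it N2 carries a positive formal charge and a double bond to the methylene carbon C3. Its ring neighbour N4 carries a negative formal charge and is bonded to the carbonyl carbon. The atoms C3, N2 and N4 make up the dipole, with N2 in the middle. The other molecule, `[CH2:7]=[CH:5]NC(C)=O`, has a double bond between C5, which bears the acetamido group, and the methylene end C7.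

Two bonds form: C3-C7 and N4-C5. Each joins one end of the dipole to one end of the alkene, and N2 takes part in neither. C3-N2 drops to a single bond, and C7-C5 drops to a single bond as well. The product, `CC(=O)N[C@@H]1CCN2CCC(=O)N12`, has two five-membered rings that share the nitrogen-nitrogen bond, and it carries no formal charges. Its acetamido group stands on a ring carbon next to one of those two nitrogens.

For the energies from here on, unless something else is named, an energy here is an electronic energy at B3LYP-D3(BJ)/def2-SVP in the gas phase and a barrier is counted from the complex of the two partners. By bond order is meant the Wiberg bond order in the IAO basis. Take the atoms C3 and C7, then N4 and C5. The point at 25% of the stretch of the path in which the bonds change has an electronic energy at B3LYP-D3(BJ)/def2-SVP in the gas phase of 12.9 kcal/mol above the complex of the two partners, with 2.36 Å for C3-C7 (bond order 0.20), 2.50 Å for N4-C5 (0.11).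

The transition state on this path has the exo shape, with the acetamido group as the reference group. Where does it lie? The transition state is reached at 39% of the stretch of the path in which the bonds change. For the height of that saddle point the calculation finds a barrier of 15.0 kcal/mol above the complex of the two partners, in electronic energy at B3LYP-D3(BJ)/def2-SVP in the gas phase. Right beside it stands a barrier of 18.0 kcal/mol above the complex of the two partners, in electronic energy at ωB97M-V/def2-TZVP//B3LYP-D3(BJ)/def2-SVP in the gas phase.

How far have the bond changes come at that saddle point? Judged by how far the bond changes have come at the transition state, 32% on average (under 40% early, over 60% late), the transition state is early; the per cent of the stretch says where it lies on the way, which is another measure.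

Which of the two new bonds has come further there? At the transition state, C3-C7 is further along than N4-C5.

Do the two new bonds change together, or one after the other? Along the path C3-C7 changes before N4-C5. Along the path the bonds change in one stage.

At what place on the path is each new bond halfway through its change? C3-C7 reaches half of its change at 42% of the stretch of the path in which the bonds change, and N4-C5 reaches half of its change at 68% of that stretch.

Now the same two pairs again, C3 with C7 and N4 with C5. The point at 74% of the stretch of the path in which the bonds change has an electronic energy at B3LYP-D3(BJ)/def2-SVP in the gas phase of 1.2 kcal/mol below the complex of the two partners, with 1.59 Å for C3-C7 (bond order 0.92), 2.01 Å for N4-C5 (0.55).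

The path goes on beyond the point at 74% of that stretch: the energy there is still 24.0 kcal/mol above the minimum at the product end of the path. The calculation gives a -25.2 kcal/mol reaction energy between the minima at the two ends of the path, in electronic energy at B3LYP-D3(BJ)/def2-SVP in the gas phase.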